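`CO[C:6](=[O:2])[N-:7][N+:5]#[C:1]c1cccnc1`

Which bonds differ between this open chain and its ring, and how far can a number for the step be trusted?

Start with what sits at the atoms that react. C1 carries a pyridine ring, joined through a carbon meta to that ring's nitrogen, and C1 is triple-bonded to N5. N5 bears a formal positive charge, and its neighbour N7 bears a formal negative charge. N7 also carries the acyl carbon C6, which holds a methoxy group and is double-bonded to the carbonyl oxygen O2. The step as drawn is `CO[C:6](=[O:2])[N-:7][N+:5]#[C:1]c1cccnc1>>CO[c:6]1[o:2][c:1](-c2cccnc2)[n:5][n:7]1`. The step drawn here, read from left to right, is a ring closure of an N-acyl nitrile imine to a 1,3,4-oxadiazole. The ring closes through the carbonyl oxygen of the alkoxycarbonyl group on nitrogen, not through that group's alkoxy oxygen.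

The molecule on the left is an open chain, neutral overall. The molecule on the right is also neutral and contains a five-membered ring, whose atoms in order are O2, C1, N5, N7 and C6. Written with alternating single and double bonds, this ring places O2 between two carbons. One bond is new, C1-O2, and the drawing shows none gone. C6-O2 drops to a single bond. N7-C6 rises to a double bond. C1-N5 is a double bond on the right. N5 and N7 carry no formal charge in the ring.

A reaction energy is the difference between the reactant and the product, each at its lowest located minimum; both levels are run on one set of geometries, from B3LYP-D3(BJ)/def2-SVP; the comparison is of electronic energies in the gas phase. The reaction energy of this step is -22.5 kcal/mol at B3LYP-D3(BJ)/def2-SVP, -21.2 kcal/mol at B3LYP-D3(BJ)/def2-TZVP; the shift is +1.3 kcal/mol. For this class (134 counted steps), the shift has a median of +0.9 kcal/mol, eight of ten from +0.1 kcal/mol to +1.4 kcal/mol; this step, one of those counted, lies inside that span. Given a further step of the class, its reaction energy at B3LYP-D3(BJ)/def2-SVP plus 0.9 kcal/mol stands for the one at B3LYP-D3(BJ)/def2-TZVP, give or take 0.8 kcal/mol, that span's farthest reach from its median; that margin is on the change of level alone. Worked on this step, -22.5 kcal/mol plus 0.9 kcal/mol makes -21.6 kcal/mol, where B3LYP-D3(BJ)/def2-TZVP gives -21.2 kcal/mol, 0.4 kcal/mol away, inside the margin. On the same geometries the more reliable ωB97M-V/def2-TZVP gives this step a reaction energy of -31.5 kcal/mol.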